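The two partners are `[CH:6]#[N+:8][O-:3]` and `COC(=O)[C:1](Br)=[CH2:4]`. In the first, C6 carries one hydrogen and is drawn with a triple bond to N8, which bears a formal positive charge; O3 sits at the other end of the three-atom chain with a formal negative charge. In the second, C1 carries both a bromine atom and the methyl ester group, while C4 is a plain methylene end. The product is `COC(=O)[C@:1]1(Br)[CH:6]=[N:8][O:3][CH2:4]1`, a five-membered ring in which C1 keeps its bromine and its ester group and has become a stereocentre.

Which bonds have to change? C6-C1 forms and O3-C4 forms. C6-N8 drops to a double bond, and C1-C4 drops to a single bond. The carbon end of the three-atom chain goes to the substituted carbon of the alkene, and the oxygen end goes to the methylene carbon. At the transition state the reacting atoms form a ring of five atoms, and the ester carbonyl group is s-cis to the reacting C1-C4 double bond.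

Three things are open. Is there a resting place on the way, or does everything happen in a single pass? Where on the path does the energy reach its top? And how do the two new bonds stand relative to each other at that top?

To speak of progress a measure is needed: bond orders are Wiberg bond orders in the IAO basis. For heights a convention is needed as well: energies are given in electronic energy at B3LYP-D3(BJ)/def2-SVP in the gas phase, unless something else is named, and a barrier is counted from the complex of the two partners.

On the question of a resting place, along the path the bonds change in one stage.

Now the climb. The things to watch are the two gaps, from C6 to C1 and from O3 to C4, and the bond order that each has picked up. 26% into the stretch of the path in which the bonds change, the electronic energy at B3LYP-D3(BJ)/def2-SVP in the gas phase stands at 14.4 kcal/mol above the complex of the two partners; C6-C1 is 2.33 Å long (bond order 0.18), O3-C4 is 2.28 Å long (0.19).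

Where is the top? In the calculation, the transition state lies at 36% of the stretch of the path in which the bonds change. On that scale, judged by how far the bond changes have come, the transition state is early.

How do the two new bonds compare there? The optimised saddle point settles it: O3-C4 and C6-C1 are about equally far along at the transition state.

What does the molecule look like beyond the top? The same two gaps are the ones to look at, on the product side of the saddle point, along with the energy that goes with them. 51% into the stretch of the path in which the bonds change, the electronic energy at B3LYP-D3(BJ)/def2-SVP in the gas phase stands at 12.2 kcal/mol above the complex of the two partners; C6-C1 is 2.01 Å long (bond order 0.52), O3-C4 is 2.07 Å long (0.47).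

At which place on the path does each new bond reach its midpoint? For the carbon-carbon bond, C6-C1 is half changed at 50% of the stretch of the path in which the bonds change. For the carbon-oxygen bond, O3-C4 is half changed at 51% of that stretch.

How high is the top itself? The path's own level yields a barrier in electronic energy above the complex of the two partners at B3LYP-D3(BJ)/def2-SVP in the gas phase that comes to 15.7 kcal/mol. A single-point energy on the same geometries gives a barrier in electronic energy above the complex of the two partners at ωB97M-V/def2-TZVP//B3LYP-D3(BJ)/def2-SVP in the gas phase that comes to 18.0 kcal/mol.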